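Which bonds have to be made and which broken in `N#CC[N:5]=[N+:6]=[N-:3].C/[CH:1]=[CH:7]/C=O>>C[C@H:1]1[N:3]=[N:6][N:5](CC#N)[C@@H:7]1C=O`?

As drawn, from left to right, this step is a 1,3-dipolar cycloaddition of an azide to an alkene.

Two bonds form, N5-C7 and N3-C1. No bond is lost outright. N5-N6 drops to a single bond, and C7-C1 drops to a single bond.

What are the two molecules on the left? One is the organic azide `N#CC[N:5]=[N+:6]=[N-:3]`, with a chain of three nitrogens, N5, N6 and N3. N6 carries the formal positive charge and N3 the formal negative charge. N5 is bonded to a methylene carbon that bears the cyano group. The other molecule is the unsaturated aldehyde `C/[CH:1]=[CH:7]/C=O`. Its double bond joins C1 and C7. C1 carries a methyl group, and C7 carries the aldehyde group.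

What stands on the right? There is one neutral molecule, `C[C@H:1]1[N:3]=[N:6][N:5](CC#N)[C@@H:7]1C=O`, with a five-membered ring made of N5, N6, N3, C1 and C7. Its three nitrogens lie in a row, and the drawing has a double bond between N3 and N6. N5 carries three single bonds, the third of them to the methylene carbon with the cyano group. C1 and C7 are both stereocentres as drawn.

Only the level of the energy changes: the geometries are those of B3LYP-D3(BJ)/def2-SVP; the energies are electronic, in the gas phase; each reaction energy is taken between the separate, relaxed molecules of the two sides.

This step's reaction energy reads -25.7 kcal/mol at B3LYP-D3(BJ)/def2-SVP and -19.2 kcal/mol at B3LYP-D3(BJ)/def2-TZVP: a shift of +6.5 kcal/mol.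

Within the class, over 636 counted steps, the median shift is +6.8 kcal/mol and eight of ten fall between +6.1 kcal/mol and +8.1 kcal/mol; this step is among those counted and lies inside that span.

For a further step of this class, the reaction energy at B3LYP-D3(BJ)/def2-TZVP is estimated as the one at B3LYP-D3(BJ)/def2-SVP plus 6.8 kcal/mol, allowing 1.3 kcal/mol, as far as that span reaches from the median; the margin tells how well the one level can stand in for the other in this class, not how accurate either is.

This step by the rule: -25.7 kcal/mol plus 6.8 kcal/mol comes to -18.9 kcal/mol, where B3LYP-D3(BJ)/def2-TZVP gives -19.2 kcal/mol, 0.3 kcal/mol away, inside the margin. For steps of this kind the more reliable ωB97M-V/def2-TZVP puts the reaction energy about 10 kcal/mol lower than B3LYP-D3(BJ)/def2-TZVP does, which would make it about -29 kcal/mol for this step.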